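The bonds to be made and broken in `C[SiH2:5][CH2:8]/[CH:2]=[CH:1]/c1cccc([N+](=O)[O-])c1>>C[SiH2:5][C@H:1](c1cccc([N+](=O)[O-])c1)[CH:2]=[CH2:8]` lie along one chain of atoms: Si5, C8, C2 and C1. The reactant is an organosilane. Si5 carries one methyl group and two hydrogens, and its fourth bond goes to C8, a methylene carbon. C8 is attached to C2, and C2 is joined by a double bond, drawn trans, to C1. Each of these two alkene carbons carries one hydrogen, and C1 also bears a benzene ring with a nitro group in the meta position. In this one step Si5-C8 breaks and Si5-C1 forms, which carries the silicon atom from one end of the three-carbon chain to the other. The double bond changes place as well: C8-C2 rises to a double bond and C2-C1 drops to a single bond. In the product, C1 is a stereocentre, drawn with one configuration, with silicon as its new substituent, and C8 is the terminal methylene carbon of a new vinyl group.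

A card (the numbers of one class's reactions, counted together) of this reaction's class rests on 51 reactions that we have computed ourselves; each is, as drawn, a 1,3-silyl shift of an allylsilane; all of them start from an allylsilane with an (E) group at position 3 and one methyl group and two hydrogens on silicon. At ωB97M-V/def2-TZVP//B3LYP-D3(BJ)/def2-SVP in the gas phase, all energies are electronic; a barrier counts from the minimum at the reactant end of the path. The card's barriers have a median of 47.5 kcal/mol; eight of ten lie between 43.3 kcal/mol and 50.6 kcal/mol. As an estimate for a member left out, the median of the others has a mean absolute error of 2.5 kcal/mol; for 53% of the members it lies within two kcal/mol. For this reaction, left out of the count, the card says 47.5 kcal/mol. Calculated, this reaction's barrier is 45.5 kcal/mol. This barrier lies inside the span in which eight of ten of the card's barriers lie. The estimate stands 2.0 kcal/mol too high, which is about as large as the 2.5 kcal/mol that the card errs by on the mean. At the saddle point, for Si5-C1 the card's middle eight tenths run from 2.32 Å to 2.39 Å, the card's estimate is 2.36 Å, the calculated length 2.37 Å; for Si5-C8 the card's middle eight tenths run from 2.34 Å to 2.46 Å, the card's estimate is 2.41 Å, the calculated length 2.45 Å.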